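Start with the groups at the reacting atoms, straight off the drawing: `[CH2:2]=[N+:6]=[N-:4].C[C:8]1=[CH:7]C1>>C[C@@:8]12C[C@@H:7]1[CH2:2][N:6]=[N:4]2`. On the left, C2 carries two hydrogens, and N6 and N4 are bare. On the right, C8 carries a methyl group, C7 carries one hydrogen, and both ring carbons are tied to the same ring methylene. As drawn, from left to right, this step is a 1,3-dipolar cycloaddition of a diazo compound to an alkene.

Now the two molecules, for later me. The left-hand one is diazomethane, a chain of three atoms running C2, N6, N4, with a positive formal charge on N6 and a negative formal charge on N4. The right-hand one is methylcyclopropene, a three-membered carbon ring with its double bond between C7 and C8. The third ring carbon is that methylene, which has no label, and none of its bonds changes as drawn. Neighbours are worth writing out: C8 has three carbon neighbours, namely the methyl carbon, the methylene and C7, while C7 has two carbon neighbours and a hydrogen.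

Two bonds form. C2-C7 is a new bond, joining the carbon end of the diazo chain to the ring carbon with the hydrogen. N4-C8 is a new bond, joining the terminal nitrogen to the ring carbon with the methyl group. C2-N6 drops to a single bond, and C7-C8 drops to a single bond. N6-N4 is drawn double on both sides of the arrow. As drawn, no bond breaks: every atom of both molecules ends up in the one product, and the formal charges are gone.

The product is bicyclic. A five-membered ring runs C8, C7, C2, N6, N4 and back to C8, with a double bond between the two nitrogens. The three-membered ring stays and shares the C7-C8 edge with it. C8 now carries the methyl group, the methylene, C7 and N4, and C7 carries its hydrogen, the methylene, C8 and C2. Both are stereocentres as drawn, and C2 is a methylene between C7 and N6. At the saddle point the reacting atoms C2, N6, N4, C8 and C7 form a ring of five atoms.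

Energies are electronic, at B3LYP-D3(BJ)/def2-SVP in the gas phase, counted from the complex of the two partners; how far a bond has come means the share made of its change in Wiberg bond order between the path's two ends. 12.4 kcal/mol is the barrier, -54.3 kcal/mol the reaction energy. The saddle point has C2-C7 at 2.30 Å (bond order 0.29) and N4-C8 at 2.42 Å (bond order 0.21). There the two forming bonds have come 24% of their way on the mean; in its class, 657 steps computed alike, the median is 34% and eight of ten lie between 27% and 39%: this step lies under the lower end of that span. Cut in two at their median reaction energy, -23.3 kcal/mol, these steps part so: the more downhill half has its saddle points at a median of 32%, the other half at 37%: in this class the bonds have come less far at the saddle points of the more downhill steps; this step is of the more downhill half. Beside two other classes computed alike, from the most downhill on, each with its median reaction energy and the median of how far the bonds have come at its saddle points: 273 steps of the kind a 1,3-dipolar cycloaddition of a nitrile imine to an alkene: -56.0 kcal/mol, 23%; this step's own class, 657 steps: -23.3 kcal/mol, 34%; 71 steps of the kind a 1,3-dipolar cycloaddition of nitrous oxide to an alkene: +0.9 kcal/mol, 42%. In this step's class the bonds have come within 7 points of the class's median in eight of ten or more of the steps: so much to allow for on a next step of the class; less far the more downhill that next step is. At the more reliable ωB97M-V/def2-TZVP the median reaction energy for this step's class would be about -31 kcal/mol in place of -23.3 kcal/mol. At ωB97M-V/def2-TZVP the median reaction energy for the 1,3-dipolar cycloaddition of nitrous oxide to an alkene would be about -5 kcal/mol in place of +0.9 kcal/mol, so over half of the steps counted for it are downhill, not uphill.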